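`COc1cc[c:9]([O:2][C:3](SC)=[S:1])cc1`

What has to happen at C9 in this step, and at what price? I start from the drawing: `COc1cc[c:9]([O:2][C:3](SC)=[S:1])cc1>>COc1cc[c:9]([S:1][C:3](SC)=[O:2])cc1`. As drawn, from left to right, this step is a 1,3 shift of an aryl group from oxygen to sulfur in O-aryl thiono compounds.

I read the left side. C9 is a ring carbon and carries O2. A methoxy group stands on the ring carbon opposite C9. O2 is joined to C3, C3 is double-bonded to S1, and C3 also bears a methylthio group. Now the right side. C9 carries S1, S1 is joined to C3, and C3 is double-bonded to O2. The methylthio group stays on C3. So I write down the changes. C9-S1 forms. C9-O2 breaks. O2-C3 rises to a double bond. C3-S1 drops to a single bond.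

That leaves me with open questions. How far from C9 do O2 and S1 stand at the saddle point? How far has each bond travelled there? Where does the charge go? Does the path halt anywhere? What is the cost, and where does the step end?

I take the geometry now. The saddle point has C9-S1 at 2.34 Å and C9-O2 at 1.89 Å at the transition state. I need the two ends of the path as a yardstick. The optimised structures have C9-O2 at 1.40 Å at the reactant end of the path and C9-S1 at 1.78 Å at the product end of the path.

Lengths alone give me no common scale, so I turn to bond orders. By bond order is meant the Wiberg bond order in the IAO basis, by charge the IAO charge, at B3LYP-D3(BJ)/def2-SVP. Taking the bonds at C9 in turn, C9-S1 has covered 50% of the way to its product bond order at the transition state, and C9-O2 has covered 57% of the way to its product bond order. On average the two forming and breaking bonds stand at 53% of their change in bond order. I place the saddle point on the path now: the transition state is central. I turn to C3. There the saddle point has an O2-C3 bond order of 1.44 at the transition state and a C3-S1 bond order of 1.33.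

Next I follow the charge on the two heteroatoms. I find a charge of -0.29 e on O2 at the reactant end of the path and a charge of -0.38 e on O2 at the transition state. For the other atom I find a charge of -0.16 e on S1 at the reactant end of the path and a charge of -0.06 e on S1 at the transition state.

Does the path halt anywhere? The path runs in one stage. The saddle point itself has a single imaginary frequency of 574i cm-1.

Now I can ask for the price. Unless something else is named, barriers are counted from the reactant at its lowest located minimum and given in electronic energy, in the gas phase, at ωB97M-V/def2-TZVP//B3LYP-D3(BJ)/def2-SVP. The calculation gives a 44.0 kcal/mol barrier in electronic energy above the reactant at its lowest located minimum at ωB97M-V/def2-TZVP//B3LYP-D3(BJ)/def2-SVP in the gas phase. Where does the step end? I land at a -15.8 kcal/mol reaction energy in electronic energy between the reactant and the product, each at its lowest located minimum at ωB97M-V/def2-TZVP//B3LYP-D3(BJ)/def2-SVP in the gas phase.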